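Which bonds have to be made and broken in `CC(C)(C)[N+:6]([BH3-:1])=[C:8](C)C>>CC(C)(C)[N:6]([BH2:1])[CH:8](C)C`? As drawn, from left to right, this step is a hydride shift from boron to carbon in the Lewis adduct of a borane and an imine. The step starts from the Lewis adduct of the borane and the imine, and the B-N bond stays; the saddle point and the path are computed here for that adduct alone, in the gas phase. You make one new bond, H1-C8, and you break one, B1-H1. C8-N6, drawn double on the left, drops to a single bond on the right. What is the molecule on the left? It carries a formal plus charge on N6 and a formal minus charge on B1. N6 bears a carbon with three methyl groups, B1 bears three hydrogens, H1 among them, and C8 bears two methyl groups. And the molecule on the right? It carries no formal charge at all. H1 has passed from B1 to C8, which now bears it beside the methyl groups. B1 holds two hydrogens, and N6 has three single bonds. Both levels are run on one set of geometries, from B3LYP-D3(BJ)/def2-SVP; the comparison is of electronic energies in the gas phase; a reaction energy is the difference between the reactant and the product, each at its lowest located minimum. This step's reaction energy is -30.1 kcal/mol at B3LYP-D3(BJ)/def2-SVP and -28.6 kcal/mol at B3LYP-D3(BJ)/def2-TZVP; that is a shift of +1.5 kcal/mol. Within the class, over 90 counted steps, the median shift is +1.3 kcal/mol, with eight of ten between +0.9 kcal/mol and +1.6 kcal/mol; among those counted, this step lies inside that span. Given a further step of the class, the reaction energy at B3LYP-D3(BJ)/def2-TZVP is estimated as the one at B3LYP-D3(BJ)/def2-SVP plus 1.3 kcal/mol, allowing 0.4 kcal/mol, as far as that span reaches from the median; such a margin covers the move from one level to the other and says nothing of the error left at the second. For this step the rule yields -30.1 kcal/mol plus 1.3 kcal/mol, that is -28.8 kcal/mol, where B3LYP-D3(BJ)/def2-TZVP gives -28.6 kcal/mol; the difference, 0.2 kcal/mol, is inside the margin.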